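`CCC(C)(C)[S@H+:4][SiH2-:1]`

The bonds at issue are Si1-H4, which has to be made, and S4-H4, which has to be broken, in the step `CCC(C)(C)[S@H+:4][SiH2-:1]>>CCC(C)(C)[S:4][SiH3:1]`. As drawn, from left to right, this step is a shift of a hydrogen from sulfur to silicon in the Lewis adduct of a silylene with a single thiol molecule, the second half of the insertion into the S-H bond, computed in the gas phase. In the reactant, `CCC(C)(C)[S@H+:4][SiH2-:1]`, S4 carries the formal positive charge and three bonds: to H4, to Si1 and to a carbon that bears two methyl groups and an ethyl group. Si1 carries the formal negative charge and holds two hydrogens besides its bond to S4. In the product, `CCC(C)(C)[S:4][SiH3:1]`, both formal charges are gone, S4 holds two bonds, and Si1 holds three hydrogens, the former H4 among them. The count of hydrogens on silicon goes from two to three, and on sulfur from one to none. Sulfur and silicon are joined by a single line on both sides of the arrow, and the bond from sulfur to the alkyl carbon is untouched in the drawing. So the drawing asks for one hydrogen to pass between two atoms that are already bonded to each other. It leaves open what this passage costs in energy and where on the path the top of the barrier lies.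

In what follows, unless something else is named, an energy here is an electronic energy at B3LYP-D3(BJ)/def2-SVP in the gas phase and a barrier is counted from the minimum at the reactant end of the path. The bond orders are of Wiberg's kind, in the IAO basis. The path has a single stage. The atom to watch is H4, with its distances to S4 and Si1. 2% into the stretch of the path in which the bonds change, the electronic energy at B3LYP-D3(BJ)/def2-SVP in the gas phase stands at 10.3 kcal/mol above the minimum at the reactant end of the path; Si1-H4 is 2.28 Å long (bond order 0.05), S4-H4 is 1.36 Å long (0.91).

Where along the path does the transition state lie? 63% of the stretch of the path in which the bonds change lies before the transition state. How far have the two changing bonds come at that point, judged by their bond orders? Early or late is judged here by the bond orders: on average the two forming and breaking bonds have come 59% of their way at the transition state (early under 40%, late over 60%), which makes it central; the place on the way, in per cent of the stretch, is a second measure. How high does the path reach there? The calculation gives a barrier of 17.4 kcal/mol at B3LYP-D3(BJ)/def2-SVP in the gas phase, in electronic energy, above the minimum at the reactant end of the path. Beside it stands a barrier of 21.0 kcal/mol at ωB97M-V/def2-TZVP//B3LYP-D3(BJ)/def2-SVP in the gas phase, in electronic energy, above the minimum at the reactant end of the path.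

And where do Si1-H4 and S4-H4 stand once the transition state has been passed? 75% into the stretch of the path in which the bonds change, the electronic energy at B3LYP-D3(BJ)/def2-SVP in the gas phase stands at 16.5 kcal/mol above the minimum at the reactant end of the path; Si1-H4 is 1.57 Å long (bond order 0.70), S4-H4 is 1.77 Å long (0.28). The point at 75% of that stretch is not the path's end: its energy stands 59.0 kcal/mol above the minimum at the product end of the path. The step comes with a -42.5 kcal/mol reaction energy at B3LYP-D3(BJ)/def2-SVP in the gas phase, in electronic energy, between the minima at the two ends of the path.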